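What exactly changes, atom by atom, when this diazo compound meets this alkyne?

Start with the groups on the reacting atoms, in the step as drawn: `Clc1ccc([CH:7]=[N+:5]=[N-:1])cc1.CC(=O)[C:9]#[CH:4]>>CC(=O)[C:9]1=[CH:4][N:1]=[N:5][C@@H:7]1c1ccc(Cl)cc1`. As drawn, from left to right, this step is a 1,3-dipolar cycloaddition of a diazo compound to an alkyne.

Two molecules stand on the left. In the diazo compound, C7 carries one hydrogen and a benzene ring, and that ring has a chlorine atom at the position opposite C7. C7 is double-bonded to N5, and N5 is double-bonded to the terminal nitrogen, N1. N5 bears a formal positive charge and N1 a formal negative charge. In the alkyne, C9 and C4 are joined by a triple bond. C4 is the end of the alkyne and carries one hydrogen, while C9 carries an acetyl group, bonded through its carbonyl carbon.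

The right side is one molecule, `CC(=O)[C:9]1=[CH:4][N:1]=[N:5][C@@H:7]1c1ccc(Cl)cc1`, and it has a ring of five atoms: C7, C9, C4, N1 and N5, in that order round the ring. Two bonds are new. C7-C9 forms between the diazo carbon and the alkyne carbon that bears the acetyl group, and N1-C4 forms between the terminal nitrogen and the alkyne carbon that bears the hydrogen. No bond between two atoms is gone on the product side. C7-N5 drops to a single bond, and C9-C4, triple on the left, is a double bond on the right. C7 now has four different neighbours, namely its hydrogen, the benzene ring, N5 and C9, and the drawing gives it one definite configuration. The product carries no formal charges.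

The two levels differ in how the energy is computed, not in the structures: the geometries are those of B3LYP-D3(BJ)/def2-SVP; the comparison is of electronic energies in the gas phase; each reaction energy is taken between the separate, relaxed molecules of the two sides. At B3LYP/def2-SVP this step's reaction energy is -45.4 kcal/mol; at B3LYP-D3(BJ)/def2-SVP it is -53.1 kcal/mol: the reaction energy shifts by -7.7 kcal/mol. In this class, with 479 steps counted, shifts run from -9.5 kcal/mol to -5.5 kcal/mol in eight cases of ten, with a median of -7.3 kcal/mol; this step is among those counted and lies inside that span. Given a further step of the class, take 7.3 kcal/mol off the value at B3LYP/def2-SVP, and the result estimates that step's reaction energy at B3LYP-D3(BJ)/def2-SVP, with a margin of 2.2 kcal/mol, as far as that span reaches from the median; that margin is on the change of level alone. On this step: -45.4 kcal/mol less 7.3 kcal/mol gives -52.7 kcal/mol, where B3LYP-D3(BJ)/def2-SVP gives -53.1 kcal/mol; the two values lie 0.4 kcal/mol apart, inside the margin.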